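`N#CC[N:6]=[N+:1]=[N-:3].C/[CH:5]=[CH:8]/C>>C[C@H:5]1[N:6](CC#N)[N:1]=[N:3][C@@H:8]1C`

`N#CC[N:6]=[N+:1]=[N-:3].C/[CH:5]=[CH:8]/[N+](=O)[O-]>>C[C@H:5]1[N:6](CC#N)[N:1]=[N:3][C@@H:8]1[N+](=O)[O-]`

The two reactions drawn here belong to one class: read from left to right, each is a 1,3-dipolar cycloaddition of an azide to an alkene.

What stays the same in the methyl member and the nitro member is the azide: cyanomethyl azide, a chain N6-N1-N3 with a formal positive charge on N1 and a formal negative charge on N3. N6 carries a methylene carbon, and that carbon holds the cyano group. The alkene carbon C5 also looks the same in both, with one methyl group and one hydrogen.

Two bonds form in both members, N6-C5 and N3-C8, and these close a ring. In the same step, C5-C8 drops to a single bond and N6-N1 drops to a single bond. No bond is drawn as breaking.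

The one change sits on C8: the methyl member has a methyl group there, the nitro member a nitro group, bound through its nitrogen. C8 is itself a reacting atom, so the varied group stands directly on an atom that takes a new bond.

Each product is a five-membered triazoline ring, running N6, N1, N3, C8, C5, with a double bond between N1 and N3 and the cyanomethyl group on N6. The methyl member's product has methyl groups on C5 and C8; the nitro member's has a methyl group on C5 and the nitro group on C8.

The numbers compared are electronic energies at B3LYP-D3(BJ)/def2-SVP; a gap is called only where it is larger than 1.0 kcal/mol; both media use one set of geometries, optimised in the gas phase; for either member a barrier is the height above the separated molecules.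

In the gas phase the calculation gives 12.5 kcal/mol for the methyl member and 11.5 kcal/mol for the nitro member; at 1.0 kcal/mol apart the two are too close to call.

The methyl member's barrier stands at 13.8 kcal/mol and the nitro member's at 12.7 kcal/mol in a conductor-like polarizable continuum model of acetonitrile, a gap of 1.1 kcal/mol with the nitro member as the lower.

Between the gas phase and the conductor-like model of acetonitrile the two barriers move by +1.3 kcal/mol (the methyl member) and +1.2 kcal/mol (the nitro member); with its sign, as the nitro member's barrier less the methyl member's, the gap reads -1.0 kcal/mol and then -1.1 kcal/mol: a move of 0.1 kcal/mol.

For the 490 pairs counted in this class, which 505 reactions make up, 1.4 kcal/mol is the median size of a barrier's move and 0.5 kcal/mol that of a gap's; eight of ten gaps move by 1.1 kcal/mol or less; where the gap is called in the gas phase, in 278 pairs, the order holds in the conductor-like model of acetonitrile in 228, turns in none and is too close to call in 50; this pair is among those counted.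

If a further pair of this class is in question, what the gap is in the gas phase serves as the estimate in the conductor-like model of acetonitrile, and eight of ten stay within 1.1 kcal/mol of that; a single barrier is another matter: its median move, 1.4 kcal/mol, is at least twice the gap's, 0.5 kcal/mol; these numbers leave aside how near the continuum model comes to the truth.

For this pair the gap's move is 0.1 kcal/mol: within the 1.1 kcal/mol that covers eight cases of ten; too close to call in the gas phase, the pair's order is called in the conductor-like model of acetonitrile: the nitro member has the lower barrier.

How often such an estimate holds was counted on some computed cases of the class; for further cases it may hold less often.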